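The reactant `C[C@@]1(c2ccc(Cl)cc2)CC(=O)O1` has a four-membered ring. With its reacting atoms labelled it reads `C[C@@:3]1(c2ccc(Cl)cc2)[CH2:6][C:8](=O)[O:5]1`. C3 is a quaternary ring carbon: it carries a methyl group and an aryl ring with chlorine at the para position, and it is bonded to the ring oxygen O5 and to the methylene carbon C6. C8 is the carbonyl carbon of the ring, joined to C6 and to O5. The ring therefore holds an ester group, and the substituted carbon C3 stands on the alkyl oxygen of that ester.

A ring of this kind can split across in two ways, and each way breaks two ring bonds. The first is the loss of carbon dioxide, `C[C@@:3]1(c2ccc(Cl)cc2)[CH2:6][C:8](=O)[O:5]1>>C[C:3](c1ccc(Cl)cc1)=[CH2:6].O=[C:8]=[O:5]`. On this path C6-C8 breaks and C3-O5 breaks. C6-C3 rises to a double bond and O5-C8 rises to a double bond. The fragments are the alkene `C=C(C)c1ccc(Cl)cc1` and carbon dioxide, `O=C=O`.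

The second is the loss of a ketene, `C[C@@:3]1(c2ccc(Cl)cc2)[CH2:6][C:8](=O)[O:5]1>>C[C:3](c1ccc(Cl)cc1)=[O:5].O=[C:8]=[CH2:6]`. On this path the pairs swap roles: C6-C3 breaks and O5-C8 breaks. C6-C8 rises to a double bond and C3-O5 rises to a double bond. The fragments are the ketone `CC(=O)c1ccc(Cl)cc1` and ketene itself, `C=C=O`.

A blind forecast was made from these structures. The forecaster reasoned that the carbon dioxide path would place positive charge on C3. It thought that a tertiary benzylic carbon would bear that charge well, with help from the methyl group and the aryl ring. The forecaster argued that carbon dioxide would be an exceptionally stable fragment to release, and it reasoned that the transition state would share in that stabilisation. The forecaster judged that ketene would be a high-energy fragment, and it expected that negative charge would fall on a methylene carbon. That site would be less comfortable than a carboxylate oxygen. The forecaster expected that the loss of carbon dioxide would have the lower barrier, and it guessed a size for the gap between the two.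

For the energies that now enter, the level is ωB97M-V/def2-TZVP//B3LYP-D3(BJ)/def2-SVP in the gas phase and the energies are given in electronic energy, unless something else is named; a barrier is counted from the reactant at its lowest located minimum. The blind forecast that the loss of carbon dioxide path would have the lower barrier holds: the barrier in electronic energy above the reactant at its lowest located minimum at ωB97M-V/def2-TZVP//B3LYP-D3(BJ)/def2-SVP in the gas phase on the loss of a ketene path, 54.0 kcal/mol, is higher than that on the loss of carbon dioxide path, 37.3 kcal/mol. As to the size of the separation, the blind forecast of 10.0 kcal/mol for the gap by which the loss of carbon dioxide path would lie below the other, both barriers taken in electronic energy above the reactant at its lowest located minimum at ωB97M-V/def2-TZVP//B3LYP-D3(BJ)/def2-SVP in the gas phase, came out 6.7 kcal/mol too small.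

The next question is what the two saddle points look like. Bond orders are Wiberg bond orders in the IAO basis, at B3LYP-D3(BJ)/def2-SVP. Take the carbon dioxide path, whose optimised structure has lengths of 1.69 Å for C6-C8 and 2.28 Å for C3-O5 at the transition state of the loss of carbon dioxide path. In terms of bond order, C3-O5 stands at 84% of its change in bond order, and C6-C8 stands at 29% of its change in bond order. At the transition state of the loss of carbon dioxide path, C3-O5 is further along than C6-C8.

The ketene path breaks the other pair of ring bonds, and its optimised structure shows lengths of 2.42 Å for C6-C3 and 1.60 Å for O5-C8 at the transition state of the loss of a ketene path. Here C6-C3 stands at 71% of its change in bond order, and O5-C8 stands at 41% of its change in bond order. At the transition state of the loss of a ketene path, O5-C8 is less advanced than C6-C3. As to where each saddle point stands along its path, the transition state is central in both paths.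

With both paths followed to their saddle points, the comparison can be stated. The loss of carbon dioxide path is favoured over the loss of a ketene path, of the paths computed, and the barrier in electronic energy above the reactant at its lowest located minimum at ωB97M-V/def2-TZVP//B3LYP-D3(BJ)/def2-SVP in the gas phase of the loss of carbon dioxide path lies 16.7 kcal/mol below that of the loss of a ketene path.

What remains is the far side of each saddle point, the two pairs of fragments. The reaction energy in electronic energy between the separate, relaxed molecules of the two sides at ωB97M-V/def2-TZVP//B3LYP-D3(BJ)/def2-SVP in the gas phase on the loss of carbon dioxide path, -7.2 kcal/mol, is lower than that on the loss of a ketene path, 26.5 kcal/mol.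

The geometries come with energies of their own. The barrier in electronic energy above the reactant at its lowest located minimum at B3LYP-D3(BJ)/def2-SVP in the gas phase on the loss of a ketene path, 47.0 kcal/mol, is higher than that on the loss of carbon dioxide path, 30.5 kcal/mol.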